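`C/[CH:3]=[CH:6]/CC#N.Fc1c(F)c(F)c([C:4](=[O:5])[O:9][OH:10])c(F)c1F>>C[C@@H:3]1[C@@H:6](CC#N)[O:10]1.Fc1c(F)c(F)c([C:4]([OH:5])=[O:9])c(F)c1F`

`C/[CH:3]=[CH:6]/CO.Fc1c(F)c(F)c([C:4](=[O:5])[O:9][OH:10])c(F)c1F>>C[C@H:3]1[C@H:6](CO)[O:10]1.Fc1c(F)c(F)c([C:4]([OH:5])=[O:9])c(F)c1F`

Taken from left to right as drawn, the one reaction is an epoxidation of an alkene by a peracid (the Prilezhaev reaction) and so is the other.

The single change between the two reactions is the group on C6: the cyanomethyl member carries a cyanomethyl group there, the hydroxymethyl member a hydroxymethyl group. The left-hand side of each reaction holds two molecules: an alkene with its double bond between C3 and C6, and a peracid. The peracid is the same in both members; its pentafluorophenyl ring bears the carbonyl carbon C4, which is doubly bonded to O5 and singly bonded to O9, and O9 is joined to O10, which carries H10. The right-hand side of each reaction holds an epoxide and pentafluorobenzoic acid. The epoxide ring has three members, two carbons and one oxygen. In both reactions the right-hand side has three bonds that the left-hand side lacks: C3-O10 and C6-O10, which close the ring, and H10-O5. Two bonds are gone: O10-H10 and O10-O9. C3-C6 drops to a single bond, C4-O5 drops to a single bond, and O9-C4 rises to a double bond. The changed group stands directly on C6 on both sides: on the left on a carbon of the double bond, on the right on a ring carbon bonded to O10. Its cyano or hydroxyl end is joined to the methylene carbon of the group, one carbon away from C6.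

A reaction energy is, for both members, the difference between the separate, relaxed molecules of the two sides, left-hand side subtracted from right-hand side; the level B3LYP-D3(BJ)/def2-SVP and electronic energy are common to the four reaction energies; the same structures, those optimised in the gas phase, are used in both media; reaction energies are ranked with their signs, the more negative being the lower, and not ranked at 1.0 kcal/mol or less apart. The cyanomethyl member's reaction energy in the gas phase amounts to -51.2 kcal/mol, the hydroxymethyl member's to -54.2 kcal/mol, so that the hydroxymethyl member lies 3.0 kcal/mol lower. The reaction energies in a conductor-like polarizable continuum model of acetonitrile are -54.3 kcal/mol (the cyanomethyl member) and -56.2 kcal/mol (the hydroxymethyl member); the difference comes to 1.9 kcal/mol, and the lower value belongs to the hydroxymethyl member. Run the hydroxymethyl member's reaction forwards and the cyanomethyl member's backwards, on paper: the energy of that exchange is the hydroxymethyl member's reaction energy less the cyanomethyl member's. Between the gas phase and the conductor-like model of acetonitrile the shifts in reaction energy are -3.1 kcal/mol for the cyanomethyl member, -2.0 kcal/mol for the hydroxymethyl member; with its sign, the difference is -3.0 kcal/mol before and -1.9 kcal/mol after the change, 1.1 kcal/mol apart. Within the class (570 counted pairs from 412 reactions), signs aside, the median is 2.7 kcal/mol for a reaction energy's shift and 0.3 kcal/mol for a difference's change, and 0.8 kcal/mol bounds the change in eight pairs out of ten; of 314 pairs with a lower member in the gas phase, that member is still the lower in the conductor-like model of acetonitrile in 288, the other one in none, and the call is too close in 26; that count includes this pair. If the pair is a new one of this class, estimate the difference in the conductor-like model of acetonitrile by the one in the gas phase; eight times out of ten the two lie within 0.8 kcal/mol; of the 314 ranked pairs the ranking survives in 288; single reaction energies are shifted at least twice as much, 2.7 kcal/mol against 0.3 kcal/mol in the median; whether the continuum model is right in itself, these counts do not say. This pair: a change of 1.1 kcal/mol in the difference, outside the 0.8 kcal/mol that covers eight pairs in ten; and the hydroxymethyl member keeps the lower reaction energy from the gas phase to the conductor-like model of acetonitrile.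

How often such an estimate holds was counted on some computed cases of the class; for further cases it may hold less often.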